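`N1C2[CH:8]=[N:2][CH:4]2[O:5]1`

Bonds to start with. C8-C4 forms. O5-N2 forms. C4-O5 breaks. C8-N2 drops to a single bond. That is the whole ledger, and I take it as fixed.

Now I read it off the structures. The reactant is `N1C2[CH:8]=[N:2][CH:4]2[O:5]1`. C8 is doubly bonded to N2, N2 is bonded to C4, and C4 carries O5. The product is `N1C2[CH:8]3[N:2]([O:5]1)[CH:4]23`. There O5 sits on N2, and C8, N2 and C4 are all joined to one another, so a three-membered ring has closed. The oxygen has moved from carbon to the neighbouring nitrogen. The carbon it left has found C8.

At the saddle point the reacting atoms form a ring of four atoms: C8, N2, C4 and O5. I keep that picture and go on to the energies.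

The convention comes next: unless something else is named, an energy here is an electronic energy at B3LYP-D3(BJ)/def2-SVP in the gas phase, and a barrier is counted from the minimum at the reactant end of the path. The saddle point and the minima on both sides were optimised at this level. Every other level is a single point on those geometries.

What is open? How does the barrier differ when I go from the geometry's own level to each of the others? What does the dispersion term do here? How high is the barrier at each level?

I begin with the dispersion term, the nearest change of name. In the calculation, at B3LYP-D3(BJ)/def2-SVP, in electronic energy, the D3(BJ) dispersion term moves the barrier, counted from the minimum at the reactant end of the path, by 0.0 kcal/mol, which counts as about the same.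

Next level, with another basis set as well. Here, set against B3LYP-D3(BJ)/def2-SVP, M06-2X/def2-TZVP//B3LYP-D3(BJ)/def2-SVP raises the barrier, counted from the minimum at the reactant end of the path, by 7.1 kcal/mol, both in electronic energy in the gas phase.

Then the remaining level. For it, set against B3LYP-D3(BJ)/def2-SVP, ωB97M-V/def2-TZVP//B3LYP-D3(BJ)/def2-SVP raises the barrier, counted from the minimum at the reactant end of the path, by 6.8 kcal/mol, both in electronic energy in the gas phase.

Those are the shifts. Now the barriers themselves, in the same order of levels. Computed for this one step, on the geometries optimised at B3LYP-D3(BJ)/def2-SVP, the saddle point's and those of the minima on both sides, the barrier in electronic energy above the minimum at the reactant end of the path in the gas phase comes to 57.4 kcal/mol at B3LYP-D3(BJ)/def2-SVP, 57.3 kcal/mol at B3LYP/def2-SVP, 64.5 kcal/mol at M06-2X/def2-TZVP and 64.2 kcal/mol at ωB97M-V/def2-TZVP.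

The reaction energies get their own turn. Where does the product end lie relative to the reactant end? At the geometry's own level the calculation finds a reaction energy of 29.3 kcal/mol in electronic energy between the minima at the two ends of the path at B3LYP-D3(BJ)/def2-SVP in the gas phase. With the dispersion term left out I get a reaction energy of 29.0 kcal/mol in electronic energy between the minima at the two ends of the path at B3LYP/def2-SVP//B3LYP-D3(BJ)/def2-SVP in the gas phase. The third level yields a reaction energy of 24.3 kcal/mol in electronic energy between the minima at the two ends of the path at M06-2X/def2-TZVP//B3LYP-D3(BJ)/def2-SVP in the gas phase. The fourth level comes to a reaction energy of 29.2 kcal/mol in electronic energy between the minima at the two ends of the path at ωB97M-V/def2-TZVP//B3LYP-D3(BJ)/def2-SVP in the gas phase.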